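Here is today's step, so look at it with care before anyone quotes an energy: `c12cc(ccc2[nH]c(o1)=O)S(N[C@@H]([C@]([O-:3])([NH2+:5]CCC)OCC(F)(F)F)CCSC)(=O)=O.c1c[c:10](=[O:2])[nH:7]cc1>>CCC[NH:5][C@](OCC(F)(F)F)([C@@H](CCSC)NS(c1ccc2c(oc(=O)[nH]2)c1)(=O)=O)[OH:3].c1ccc[n:7][c:10]1[OH:2]`

The forecaster thought at once of a shuttle: the pyridone should give H7 from N7 to O3 and should take H5 from N5 onto O2. As drawn, the step is a proton relay by way of 2-pyridone that turns a zwitterionic tetrahedral adduct into the neutral one.

What can you read off the drawing yourself? In the substrate, N5 carries a formal positive charge and O3 a formal negative charge, and both sit on one tetrahedral carbon. In the pyridone, N7 bears H7 and is bonded to C10, which carries O2 as a carbonyl oxygen. In the products, O3 bears the former H7, O2 bears the former H5, and N5 is neutral. Two bonds form, O3-H7 and H5-O2, and two break, N5-H5 and N7-H7.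

How do you get from there to a barrier? The forecaster reasoned that the charge-separated substrate should be poorly stabilised. It argued that removing that separation should release far more energy than the tautomer change would cost. The forecaster pictured a reactant pair with N7-H7 stretched toward O3, and it assumed that slight heavy-atom tightening should reach the saddle point. It guessed a free energy barrier on that reasoning.

And the bonds to H7? The forecaster reasoned that the basic alkoxide should supply the driving force, and it expected H7 to lead with H5 behind. It reasoned that H7 should sit roughly central between N7 and O3, and it guessed a length for each of those two bonds.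

Now to the calculation, with one convention to fix: barriers start from the reactant-side minimum, in gas-phase free energy (298 K and 1 atm, Grimme's treatment of low modes), where nothing else is named; at the start of the path the molecules lie together as a single complex. The geometries and energies stem from OrbMol v2 (a neural network potential).

How high is the saddle point? This step has a barrier of 3.3 kcal/mol. The blind guess of 3.0 kcal/mol for the barrier turned out 0.3 kcal/mol too low. The path began from a single initial conformer.

Take H5 on its own. Set N5-H5 measuring 1.05 Å at the path's start beside an N5-H5 separation of 1.12 Å at the saddle point. Its new partner O2 shows H5-O2 of length 1.00 Å at the product end of the path, next to H5-O2 measuring 1.44 Å in the transition state.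

Bond orders are Wiberg's, by GFN2-xTB. Around H5 you read a bond order of 0.65 for N5-H5 at the saddle point and a bond order of 0.23 for H5-O2. Around H7 you read a bond order of 0.34 for N7-H7 and a bond order of 0.52 for O3-H7. The ring of the pyridone contributes a bond order of 1.36 for O2-C10.

Now H7, and the bond it leaves. The calculation yields an N7-H7 separation of 1.05 Å at the start of the path, beside N7-H7 at 1.37 Å at the transition state. The guess of 1.24 Å for N7-H7 lay 0.13 Å too short. Compare the two bonds that break: N7-H7 in the transition structure, 1.37 Å, is longer than N5-H5, 1.12 Å.

What about the bond that H7 makes to O3? Set O3-H7 measuring 0.99 Å at the end of the path beside O3-H7 of length 1.14 Å at the saddle. The forecast of 1.26 Å for O3-H7 turned out 0.12 Å too long. The potential approximates ωB97M-V/def2-TZVPD. To agree with DFT on like steps, the energy of the saddle point was lowered by three tenths of a kcal/mol.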